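The azide `COC(=O)CN=[N+]=[N-]` and the alkyne `C#CCC(=O)OC` each carry an ester group on a methylene arm. In the labelled azide `COC(=O)C[N:2]=[N+:1]=[N-:6]` the arm stands on N2, N1 is the central nitrogen and N6 is the bare terminal nitrogen. In the labelled alkyne `COC(=O)C[C:9]#[CH:8]` the arm stands on C9, whereas C8 bears a hydrogen. On both partners one saturated carbon separates the ester group from the reacting atoms. Either end of the azide can meet either end of the triple bond, so two ring closures are open.

In the substituted carbon at terminal nitrogen path the new bonds are N2-C8 and N6-C9: `COC(=O)C[N:2]=[N+:1]=[N-:6].COC(=O)C[C:9]#[CH:8]>>COC(=O)C[n:2]1[n:1][n:6][c:9](CC(=O)OC)[cH:8]1`. Its product `COC(=O)C[c:9]1[cH:8][n:2](CC(=O)OC)[n:1][n:6]1` has a five-membered ring of three nitrogens and two carbons, and the ring carbon that bears hydrogen stands between the two arms. In the substituted carbon at substituted nitrogen path the new bonds are N2-C9 and N6-C8: `COC(=O)C[N:2]=[N+:1]=[N-:6].COC(=O)C[C:9]#[CH:8]>>COC(=O)C[n:2]1[n:1][n:6][cH:8][c:9]1CC(=O)OC`. Its product `COC(=O)Cc1cnnn1CC(=O)OC` has the same ring, with the two arms on neighbouring ring atoms.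

From these structures the forecaster reasoned that neither partner would be strongly polarized. It reasoned that the ester groups would act on the frontier orbitals through induction alone. The forecaster expected that the electronic bias would be roughly balanced and that the space around the forming bonds would decide the outcome. The forecaster pictured the two arms brought into the same corner of the forming ring in the substituted carbon at substituted nitrogen path. The forecaster judged that the arms would get in each other's way there while the new bonds would still be long. In the substituted carbon at terminal nitrogen path the arm on C9 would stand clear of the substituted end of the azide. The forecaster expected that this relief would give the substituted carbon at terminal nitrogen path the lower barrier. The forecaster expected that the two barriers would be similar, and it guessed a size for the gap between them.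

Unless the sentence names something else, read every energy as electronic energy at ωB97M-V/def2-TZVP on geometries from B3LYP-D3(BJ)/def2-SVP in the gas phase and every barrier as measured from the separated molecules. On the order of the two barriers, the blind forecast that the substituted carbon at terminal nitrogen path would have the lower barrier does not hold: the barrier in electronic energy above the separated molecules at ωB97M-V/def2-TZVP//B3LYP-D3(BJ)/def2-SVP in the gas phase on the substituted carbon at terminal nitrogen path, 19.4 kcal/mol, is higher than that on the substituted carbon at substituted nitrogen path, 15.6 kcal/mol. The blind forecast of 1.5 kcal/mol for the gap by which the substituted carbon at terminal nitrogen path would lie below the other, both barriers taken in electronic energy above the separated molecules at ωB97M-V/def2-TZVP//B3LYP-D3(BJ)/def2-SVP in the gas phase, came out 5.3 kcal/mol too large.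

In the calculation, the substituted carbon at substituted nitrogen path is favoured over the substituted carbon at terminal nitrogen path, of the paths computed. In numbers, the barrier in electronic energy above the separated molecules at ωB97M-V/def2-TZVP//B3LYP-D3(BJ)/def2-SVP in the gas phase of the substituted carbon at substituted nitrogen path lies 3.8 kcal/mol below that of the substituted carbon at terminal nitrogen path.

What do the two transition states look like? The bond orders are of Wiberg's kind, in the IAO basis, at B3LYP-D3(BJ)/def2-SVP. Across the pair, the transition state is early in both paths. Taking the new bonds one path at a time, N2-C8 stands at 22% of its change in bond order at the transition state of the substituted carbon at terminal nitrogen path, and N6-C9 stands at 21% of its change in bond order. N2-C8 and N6-C9 are about equally far along at the transition state of the substituted carbon at terminal nitrogen path. In the rival structure, N2-C9 stands at 21% of its change in bond order at the transition state of the substituted carbon at substituted nitrogen path, and N6-C8 stands at 24% of its change in bond order. At the transition state of the substituted carbon at substituted nitrogen path, N6-C8 and N2-C9 are about equally far along. The two paths are about the same in the mean share of their change in bond order that the two forming bonds have made and the synchronicity, all at the transition state.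

A second comparison concerns the barriers: the barrier in electronic energy above the separated molecules at B3LYP-D3(BJ)/def2-SVP in the gas phase on the substituted carbon at substituted nitrogen path, 7.7 kcal/mol, is lower than that on the substituted carbon at terminal nitrogen path, 14.0 kcal/mol. Then come the products, where the reaction energy in electronic energy between the separate, relaxed molecules of the two sides at ωB97M-V/def2-TZVP//B3LYP-D3(BJ)/def2-SVP in the gas phase on the substituted carbon at substituted nitrogen path, -78.9 kcal/mol, is lower than that on the substituted carbon at terminal nitrogen path, -77.4 kcal/mol.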